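The bond to be made in `COc1ccc(/[N:8]=[C:7](\C)[N:9]=[N+:5]=[N-:1])cc1>>COc1ccc(-[n:8]2[c:7](C)[n:9][n:5][n:1]2)cc1` is N8-N1, and as drawn no bond has to be broken outright: the remaining work lies in the bonds among N8, C7, N9, N5 and N1, which change their order. The step drawn here, read from left to right, is an azide-tetrazole ring closure.

The reactant is an open chain hung on a benzene ring. That ring bears a methoxy group at one position and N8 at the para position. N8 is joined by a double bond to C7. C7 carries a methyl group and is singly bonded to N9. N9 opens the azide unit of N9, N5 and N1, drawn with two cumulated double bonds, a formal positive charge on N5 and a formal negative charge on N1. N1 is the terminal nitrogen of that unit and is bonded to N5 alone.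

The new bond joins N8 to N1, the two ends of the chain of reacting atoms, and N8, C7, N9, N5 and N1 then make up the ring of the product. The product is a tetrazole: a five-membered ring of four nitrogens and one carbon, with no formal charges as drawn. Written with localised bonds, this ring has a single bond between N8 and C7 and a double bond between C7 and N9. N8-C7 therefore drops to a single bond, and C7-N9 rises to a double bond, while N9-N5 drops to a single bond. In that same writing N5-N1 is a double bond on both sides of the arrow.

As for what the reacting atoms bear, the methoxyphenyl group sits on N8 on both sides of the arrow, and the methyl group sits on C7 on both sides. In the product, C7 stands between N8 and N9 in the ring. N9, N5 and N1 carry no substituent in either structure, and no hydrogen sits on any of the five atoms. The methoxy group stands on the benzene ring, at the carbon para to the one bearing N8. No atom enters or leaves: reactant and product are isomers.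

A bond's progress is the share made of its change in Wiberg bond order from end to end of the path; the energies, electronic, in the gas phase, at B3LYP-D3(BJ)/def2-SVP, count from the minimum at the reactant end of the path. The barrier comes to 13.6 kcal/mol, the reaction energy to -13.1 kcal/mol. The saddle point has N8-N1 at 2.18 Å (bond order 0.32). The forming bond has come 24% of its way at the saddle point; the 382 steps of its class computed alike show a median of 36%, eight of ten between 23% and 39%: this step lies at the lower edge of that span, within a point of its end. Up to a reaction energy of +0.9 kcal/mol, their median, these steps make up the half with the lower reaction energies, with saddle points at a median of 25%; the other half at 38%: in this class the bonds have come less far at the saddle points of the steps with the lower reaction energies; this step is of the half with the lower reaction energies. Its class beside two others computed alike, in the order of their median reaction energies; each gives that median and the median of how far the bonds have come at the saddle points: 120 steps of the kind a 1,3-dipolar cycloaddition of an azomethine imine to an alkene: -37.5 kcal/mol, 31%; 53 steps of the kind a [2+2] cycloaddition of a ketene with an alkene to a cyclobutanone: -28.4 kcal/mol, 41%; this step's own class, 382 steps: +0.9 kcal/mol, 36%. Within 13 points of the median of this step's class: there lie eight of ten or more of its steps, and so much a next step of the class has to allow for; less far the lower that next step's reaction energy. At the more reliable ωB97M-V/def2-TZVP the median reaction energy for this step's class would be about -5 kcal/mol in place of +0.9 kcal/mol, so over half of the steps counted for it are downhill, not uphill.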